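A: In `C[C:3](=N)[CH3:4].O[OH:1]>>[H]/N=[C:3](\C)[O:1]O.[CH4:4]`, what does it take to form C4-H1 and C3-O1 and to break O1-H1 and C4-C3, and how far apart does the barrier of this step lie in two kinds of calculation?

B: In this step a carbon-hydrogen bond forms, a carbon-oxygen bond forms, a carbon-carbon bond breaks and a hydrogen-oxygen bond breaks; the steps of its class, steps that start from two molecules, taken from a public data set and computed anew, all share this pattern of bonds between the same elements. Membership goes by the changing bonds and by which of them share an atom, not by what else the molecules bear; the largest member has 10 non-hydrogen atoms. Let us look at the two molecules. One of them, `C[C:3]([CH3:4])=N`, is an imine: C3 carries a double bond to a nitrogen that bears one hydrogen, and it also carries two methyl groups, one of which contains C4. The other, `O[OH:1]`, is hydrogen peroxide, a chain of two oxygens with one hydrogen on each; O1 is the oxygen that bears H1. In this step C4 parts from C3 and takes H1 from O1, while O1 becomes bonded to C3. At the saddle point C3, C4, H1 and O1 form a ring of four atoms. Two products are new. C4 now bears four hydrogens, as methane, `[CH4:4]`. In `[H]/N=[C:3](\C)[O:1]O`, C3 bears O1 in the place of C4, and O1 now links C3 to the second oxygen. Electronic energies in the gas phase, barriers from the separated molecules; both levels on geometries from B3LYP-D3(BJ)/def2-SVP. 69.5 kcal/mol at B3LYP-D3(BJ)/def2-SVP, 77.7 kcal/mol at ωB97M-V/def2-TZVP: this step's barrier moves by +8.2 kcal/mol between the two. In its class, 69 steps computed alike, the same change comes to +8.8 kcal/mol in the median and to between +6.8 kcal/mol and +10.3 kcal/mol in eight of ten: this step lies inside that span. The barrier at ωB97M-V/def2-TZVP of a next step computed alike is estimated by its barrier at B3LYP-D3(BJ)/def2-SVP with the class's median added, give or take 2.0 kcal/mol: eight of ten or more of the counted steps lay inside. For this step the sum of 69.5 kcal/mol and the median is 78.3 kcal/mol; the barrier at ωB97M-V/def2-TZVP is 77.7 kcal/mol, 0.6 kcal/mol away, within the allowance; without the median the distance is 8.2 kcal/mol. This step is itself among the 69 steps counted.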